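One bond has to be made in `CC(C)[C:4](/[CH:9]=[CH:3]\[CH:2]=[CH2:6])=[O:7]>>CC(C)[C:4]1=[CH:9][CH:3]=[CH:2][CH2:6][O:7]1`, namely C6-O7, and no bond has to be broken outright. As drawn, from left to right, this step is a 6 pi electrocyclic ring closure.

The reactant `[CH2:6]=[CH:2]/[CH:3]=[CH:9]\[C:4](=[O:7])C(C)C` is an open-chain ketone. Its carbonyl carbon C4 carries O7 by a double bond, an isopropyl group by a single bond, and a chain of four carbons, C9, C3, C2 and C6, by another single bond. That chain holds two double bonds, C9-C3 and C2-C6, joined by the single bond C2-C3. C6 is a methylene end with two hydrogens, while C9, C3 and C2 carry one hydrogen each. As drawn, C4 and C2 stand cis across the C3-C9 double bond. The isopropyl group is the only substituent on this framework, and it stands on C4, outside the bonds that change. O7 is bonded to C4 alone, and C6 has C2 as its only carbon neighbour. The sequence O7, C4, C9, C3, C2, C6 therefore has O7 and C6 as its two ends, and these are the atoms that join.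

Five further bonds change their order. C4-O7 drops to a single bond. C3-C9 drops to a single bond, and C6-C2 drops to a single bond. C2-C3 rises to a double bond, and C9-C4 rises to a double bond. No atom carries a formal charge on either side.

The product `CC(C)[C:4]1=[CH:9][CH:3]=[CH:2][CH2:6][O:7]1` is a six-membered ring of five carbons and one oxygen. O7 now bears two carbons, C4 and C6. C6 is a ring methylene with its two hydrogens, and C4 bears the isopropyl group as the ring's one substituent.

Counted from the reactant at its lowest located minimum; in this class one molecule passes through the saddle point; all at B3LYP-D3(BJ)/def2-SVP, geometries and harmonic frequencies too, as an ideal gas at 298.15 K and 1 atm. The Gibbs free energy of activation is the electronic barrier plus the changes in zero-point energy and thermal enthalpy, plus the entropy term, which is minus the temperature times the change in entropy. A correction of +1.1 kcal/mol leads from 21.2 kcal/mol in electronic energy to 22.3 kcal/mol in free energy. By itself the entropy term is +2.0 kcal/mol: on one molecule's way to the saddle point, translation and nearly all rotation stay as they were. Four in five of 173 counted reactions of the class show a correction from 0.0 kcal/mol to +1.3 kcal/mol, median +0.8 kcal/mol; here it lies inside that range. What to try on a further reaction of the class: add 0.8 kcal/mol, allow a margin of 0.8 kcal/mol; at least four cases in five stayed inside that. 21.2 kcal/mol plus 0.8 kcal/mol makes 22.0 kcal/mol; computed: 22.3 kcal/mol; the gap, 0.3 kcal/mol, lies inside the margin.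

How often such an estimate holds was counted on some computed cases of the class; for further cases it may hold less often.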